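`C/[CH:6]=[CH:2]/[CH:9]=[CH:7]/Cl.FC(F)(F)[CH:8]=[O:5]`

Six atoms carry every change in this step: C6, C2, C9 and C7 of the diene `C/[CH:6]=[CH:2]/[CH:9]=[CH:7]/Cl`, and C8 and O5 of the aldehyde `FC(F)(F)[CH:8]=[O:5]`. At the saddle point these reacting atoms form a ring of six, and the arrangement there is endo.

What happens around that ring? C6-C8 forms and C7-O5 forms, one at each end of the diene. C6-C2 drops to a single bond and C9-C7 drops to a single bond, while C2-C9 between them rises to a double bond. C8-O5 drops to a single bond. The methyl group stays on C6, the chlorine on C7 and the trifluoromethyl group on C8. The product is `C[C@H:6]1[CH:2]=[CH:9][C@@H:7](Cl)[O:5][C@H:8]1C(F)(F)F`.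

Where do the structures come from? The saddle point and the minima on both sides of it were optimised at B3LYP-D3(BJ)/def2-SVP in the gas phase. Each other level enters as a single point on those structures.

How high is the barrier at the level of the optimisation, and what do the two other levels make of the same saddle point? An energy needs its convention before it is told: energies are given in electronic energy at B3LYP-D3(BJ)/def2-SVP in the gas phase, unless something else is named, and a barrier is counted from the separated molecules.

For the level of the optimisation itself, the calculation finds a barrier in electronic energy above the separated molecules at B3LYP-D3(BJ)/def2-SVP in the gas phase that comes to 11.6 kcal/mol.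

What does the second functional give with the first of its two basis sets? The single points yield a barrier in electronic energy above the separated molecules at M06-2X/6-31G(d)//B3LYP-D3(BJ)/def2-SVP in the gas phase that comes to 13.7 kcal/mol.

And with the other basis set? Here the result is a barrier in electronic energy above the separated molecules at M06-2X/6-311+G(d,p)//B3LYP-D3(BJ)/def2-SVP in the gas phase that comes to 15.0 kcal/mol.

What does the whole step release or cost, from the two separate reactants to the ring product? At the geometry's own level the computed value is a -33.6 kcal/mol reaction energy in electronic energy between the separate, relaxed molecules of the two sides at B3LYP-D3(BJ)/def2-SVP in the gas phase. Next stands a -40.6 kcal/mol reaction energy in electronic energy between the separate, relaxed molecules of the two sides at M06-2X/6-31G(d)//B3LYP-D3(BJ)/def2-SVP in the gas phase. The third value is a -35.9 kcal/mol reaction energy in electronic energy between the separate, relaxed molecules of the two sides at M06-2X/6-311+G(d,p)//B3LYP-D3(BJ)/def2-SVP in the gas phase.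

How does each of the two single-point barriers stand against the barrier of the optimisation level? In electronic energy in the gas phase, the change from B3LYP-D3(BJ)/def2-SVP to M06-2X/6-31G(d)//B3LYP-D3(BJ)/def2-SVP raises the barrier, counted from the separated molecules, by 2.2 kcal/mol.

The remaining level is taken in the same way: in electronic energy in the gas phase, the change from B3LYP-D3(BJ)/def2-SVP to M06-2X/6-311+G(d,p)//B3LYP-D3(BJ)/def2-SVP raises the barrier, counted from the separated molecules, by 3.5 kcal/mol.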